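In `C[Si](C)(C)O[C:7]1=[C:6](Cl)[C@H:9]2CC[C@@H:5]1[C:2]2=[O:1]>>C[Si](C)(C)O[C:7]1=[CH:5]CC[CH:9]=[C:6]1Cl.[C-:2]#[O+:1]`, the carbonyl carbon C2 is bonded to the two bridgehead carbons C5 and C9, and two methylene groups link these bridgeheads as well. C5 stands next to C7, which carries the trimethylsilyloxy group, and C9 stands next to C6, which carries the chlorine. C6 and C7 share the double bond of the reactant.

As drawn, from left to right, this step is a cheletropic loss of carbon monoxide from a cyclic ketone to a diene.

As drawn, C9-C2 and C5-C2 break and carbon monoxide leaves. C9-C6 rises to a double bond, C7-C5 rises to a double bond, C2-O1 rises to a triple bond, and C6-C7 drops to a single bond. The carbocycle of the product has six members.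

How high is the saddle point on the way to these structures, and which figure deserves the name of the barrier? Unless something else is named, an energy here is an electronic energy at ωB97M-V/def2-TZVP on geometries from B3LYP-D3(BJ)/def2-SVP in the gas phase and a barrier is counted from the reactant at its lowest located minimum. On that footing, the loss of carbon monoxide faces a barrier that comes to 38.1 kcal/mol in electronic energy above the reactant at its lowest located minimum at ωB97M-V/def2-TZVP//B3LYP-D3(BJ)/def2-SVP in the gas phase.

What becomes of that figure once vibrations enter? Zero-point energy is the vibrational energy that a molecule retains even in its lowest vibrational state. With that term included, the step shows a barrier that comes to 35.7 kcal/mol in electronic energy with zero-point energy above the reactant at its lowest located minimum at ωB97M-V/def2-TZVP//B3LYP-D3(BJ)/def2-SVP in the gas phase. Going from electronic energy to electronic energy with zero-point energy at B3LYP-D3(BJ)/def2-SVP in the gas phase lowers the barrier, counted from the reactant at its lowest located minimum, by 2.4 kcal/mol.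

Where does enthalpy place the same saddle point? The step has a barrier that comes to 36.0 kcal/mol in enthalpy above the reactant at its lowest located minimum at ωB97M-V/def2-TZVP//B3LYP-D3(BJ)/def2-SVP in the gas phase. Going from electronic energy to enthalpy at B3LYP-D3(BJ)/def2-SVP in the gas phase lowers the barrier, counted from the reactant at its lowest located minimum, by 2.1 kcal/mol.

And free energy? The calculation places the step at a barrier that comes to 35.8 kcal/mol in free energy (harmonic, 1 atm) above the reactant at its lowest located minimum at ωB97M-V/def2-TZVP//B3LYP-D3(BJ)/def2-SVP in the gas phase. Going from electronic energy to free energy (harmonic, 1 atm) at B3LYP-D3(BJ)/def2-SVP in the gas phase lowers the barrier, counted from the reactant at its lowest located minimum, by 2.3 kcal/mol.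

Does the treatment of the low modes move that number? The alternative treatment yields a barrier that comes to 35.8 kcal/mol in free energy (low modes after Grimme, 1 atm) above the reactant at its lowest located minimum at ωB97M-V/def2-TZVP//B3LYP-D3(BJ)/def2-SVP in the gas phase.

Does the standard state move it? The harmonic treatment now gives a barrier that comes to 35.8 kcal/mol in free energy (harmonic, 1 M) above the reactant at its lowest located minimum at ωB97M-V/def2-TZVP//B3LYP-D3(BJ)/def2-SVP in the gas phase. The alternative treatment of the low modes gives a barrier that comes to 35.8 kcal/mol in free energy (low modes after Grimme, 1 M) above the reactant at its lowest located minimum at ωB97M-V/def2-TZVP//B3LYP-D3(BJ)/def2-SVP in the gas phase.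

From where is the barrier counted? Every figure so far starts at the reactant at its lowest located minimum. The minimum at the reactant end of the path is a starting point of its own, and from it the step has a barrier that comes to 38.6 kcal/mol in electronic energy above the minimum at the reactant end of the path at ωB97M-V/def2-TZVP//B3LYP-D3(BJ)/def2-SVP in the gas phase.

Where does the step lead?

The path has a reaction energy of 6.3 kcal/mol in electronic energy between the minima at the two ends of the path at ωB97M-V/def2-TZVP//B3LYP-D3(BJ)/def2-SVP in the gas phase.

The path also has a reaction energy of 6.9 kcal/mol in electronic energy between the minima at the two ends of the path at B3LYP-D3(BJ)/def2-SVP in the gas phase.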